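`COc1cc(-n2c(C)nnn2)cc(c1)Nc1ncc(c(n1)N[CH2:4][C@@H:7]1[CH2:3][CH2:2][CH2:6][N:5]([CH2:8]1)[CH2:1]C)F`

The part that moves is the six-membered ring C6-C2-C3-C7-C8-N5, and your question was what that motion costs. Here is the whole molecule:

`COc1cc(-n2c(C)nnn2)cc(c1)Nc1ncc(c(n1)N[CH2:4][C@@H:7]1[CH2:3][CH2:2][CH2:6][N:5]([CH2:8]1)[CH2:1]C)F`

No bond forms or breaks: this is a piperidine ring passing out of its chair. N5 carries an ethyl group through C1, and C7 carries an aminomethyl arm through C4, which leads on to a fluorinated pyrimidine and a methoxy-substituted benzene ring bearing a tetrazole. The source of both energies and geometries is a neural network potential, OrbMol v2. Now read the ring's corners. C4 on C7 is axial and C1 on N5 is equatorial in the starting chair.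

The forecaster began from a plain saturated six-membered ring and reasoned that the nitrogen's shorter bonds and its missing hydrogen at one corner would soften the torsions a little. The forecaster then judged that axial C4, in contact with the axial hydrogen on C2, would find some relief in a twist form, while the equatorial ethyl on N5 would contribute little. Working the other way, the forecaster noticed that equatorial C1 left the lone pair of N5 axial on the same face as C4, where the amine hydrogen on the arm could reach N5 in a six-membered hydrogen-bonded ring. That contact, the forecaster reasoned, would steady the starting chair in the gas phase and weaken in the twist-boat, even with the flexible arm partly following. The fluoropyrimidine and the tetrazole-bearing aryl group were taken to lie far away and mostly ride along. The forecaster therefore settled on a barrier slightly above the baseline and an endpoint near the usual value or a little higher.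

The ring begins as a chair and ends as a twist-boat. The zero is the starting form, with gas-phase electronic energy, unless said otherwise. The ring pays a barrier of 10.1 kcal/mol in electronic energy to reach the saddle point. The path started from a single starting conformer. The guess for the barrier in electronic energy, 10.5 kcal/mol, lay 0.4 kcal/mol too high. The same climb carries a free energy barrier of 10.4 kcal/mol at 298 K (low modes after Grimme). Counted from the start, the final form is 4.7 kcal/mol higher in electronic energy. The forecast of 6.0 kcal/mol for end minus start in electronic energy proved 1.3 kcal/mol too high. The twist-boat faces a return barrier of 5.4 kcal/mol in electronic energy. The ring's puckering amplitude reads 0.59 Å at the transition state, against 0.57 Å in the chair and 0.79 Å in the twist-boat. The sum of the three bond angles at N5 is about 335° in the chair, 330° in the transition state and about 335° in the twist-boat. The potential imitates ωB97M-V/def2-TZVPD. In free energy at 298 K the end lies at 4.8 kcal/mol against the start. The step ends short of the opposite chair, which was not calculated. Whether this chair is the lower of the two was not computed.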